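`N#CC[C:8]#[N+:9][S-:7].O=C/[CH:1]=[CH:4]/c1ccco1`

A cyanomethyl group sits on C8, an aldehyde group on C1 and a furan ring on C4: `N#CC[C:8]#[N+:9][S-:7].O=C/[CH:1]=[CH:4]/c1ccco1>>N#CC[C:8]1=[N:9][S:7][C@@H:1](C=O)[C@@H:4]1c1ccco1`. C8 is joined to N9 and N9 to S7, so these three atoms form a chain with a formal plus on nitrogen and a formal minus on sulfur. In the other molecule a double bond joins C4 and C1. Two bonds form, C8-C4 and S7-C1, and C4-C1 drops to a single bond while C8-N9 drops from a triple to a double bond. The product is a five-membered ring holding sulfur and nitrogen, with the aldehyde and the furan ring on neighbouring ring carbons.

The step drawn here, read from left to right, is a 1,3-dipolar cycloaddition of a nitrile sulfide to an alkene.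

From the structures one would expect this nitrile sulfide to be a high-energy, weakly bound dipole, eager to react. The forecaster reasoned that the aldehyde on C1 would stabilise the negative charge building where sulfur attacks. It expected the furan ring on C4 to donate into the alkene and help polarise the new C8-C4 bond. The forecaster argued that two new sigma bonds replacing two pi bonds would release energy, and it reasoned that using up the unstable dipole would add to that. It expected the lost conjugation of the aldehyde and furan ring to temper the release, and it judged the carbon-sulfur bond a modest one.

Now for figures: unless something else is named, an energy here is an electronic energy at ωB97M-V/def2-TZVP on geometries from B3LYP-D3(BJ)/def2-SVP in the gas phase, and a barrier is counted from the separated molecules. For the climb to the saddle point, the calculation gives a barrier of 3.3 kcal/mol in electronic energy above the separated molecules at ωB97M-V/def2-TZVP//B3LYP-D3(BJ)/def2-SVP in the gas phase. The blind forecast of 12.0 kcal/mol for the barrier in electronic energy above the separated molecules at ωB97M-V/def2-TZVP//B3LYP-D3(BJ)/def2-SVP in the gas phase was 8.7 kcal/mol too high.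

What does the same saddle point look like in other kinds of energy? With zero-point energy included, the figure is a barrier of 4.3 kcal/mol in electronic energy with zero-point energy above the separated molecules at ωB97M-V/def2-TZVP//B3LYP-D3(BJ)/def2-SVP in the gas phase. Enthalpy comes out as a barrier of 3.8 kcal/mol in enthalpy above the separated molecules at ωB97M-V/def2-TZVP//B3LYP-D3(BJ)/def2-SVP in the gas phase. Free energy brings a barrier of 17.5 kcal/mol in free energy (harmonic, 1 atm) above the separated molecules at ωB97M-V/def2-TZVP//B3LYP-D3(BJ)/def2-SVP in the gas phase.

The treatment of low modes after Grimme gives each vibration an entropy between that of a harmonic oscillator and that of a free rotor, the softer the vibration the closer to the rotor, while zero-point energy and enthalpy stay harmonic. With that treatment the figure is a barrier of 18.5 kcal/mol in free energy (low modes after Grimme, 1 atm) above the separated molecules at ωB97M-V/def2-TZVP//B3LYP-D3(BJ)/def2-SVP in the gas phase. A change of standard state leaves a barrier of 16.6 kcal/mol in free energy (low modes after Grimme, 1 M) above the separated molecules at ωB97M-V/def2-TZVP//B3LYP-D3(BJ)/def2-SVP in the gas phase. The same change with harmonic vibrations leaves a barrier of 15.6 kcal/mol in free energy (harmonic, 1 M) above the separated molecules at ωB97M-V/def2-TZVP//B3LYP-D3(BJ)/def2-SVP in the gas phase.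

Now the far end of the step. The path ends with a reaction energy of -29.3 kcal/mol in electronic energy between the minima at the two ends of the path at B3LYP-D3(BJ)/def2-SVP in the gas phase. It also carries a reaction energy of -43.3 kcal/mol in electronic energy between the minima at the two ends of the path at ωB97M-V/def2-TZVP//B3LYP-D3(BJ)/def2-SVP in the gas phase. The step has a reaction energy of -52.0 kcal/mol in electronic energy between the separate, relaxed molecules of the two sides at ωB97M-V/def2-TZVP//B3LYP-D3(BJ)/def2-SVP in the gas phase. The blind forecast of -40.0 kcal/mol for the reaction energy in electronic energy between the separate, relaxed molecules of the two sides at ωB97M-V/def2-TZVP//B3LYP-D3(BJ)/def2-SVP in the gas phase was 12.0 kcal/mol too high.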